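In `CO[C:6](=[CH2:5])[O:4][CH2:2][C:3]#[C:1]c1ccccc1>>CO[C:6]([CH2:5][C:1](c1ccccc1)=[C:3]=[CH2:2])=[O:4]`, the bonds to be made and broken are C5-C1, which forms, and O4-C2, which breaks. C5 is the terminal methylene of the double bond to C6, and C6 also carries a methoxy group and O4. O4 leads to the methylene carbon C2, which is joined to C3, and C3 is triple-bonded to C1, the carbon that bears the phenyl group. The six atoms C5, C6, O4, C2, C3 and C1 thus make up one chain, and the new bond joins its two ends. In the drawn product, C6-O4 rises to a double bond, C5-C6 drops to a single bond and C2-C3 rises to a double bond. C3-C1, drawn triple in the reactant, is drawn double in the product, and C1 keeps its phenyl group. As drawn, from left to right, this step is a propargyl Claisen-type [3,3]-sigmatropic rearrangement to an allene.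

The saddle point, where the reacting atoms form a ring of six atoms, and the minima on both sides were optimised at B3LYP-D3(BJ)/def2-SVP. Every other level in this discussion is a single point on those geometries. What the structures leave open is a matter of numbers. How high is the barrier at each level? What reaction energy goes with each level? By how much does each barrier stand apart from the value at the level of the geometries? The discussion is confined to this one saddle point and assigns no rank to any level.

Throughout, the level is B3LYP-D3(BJ)/def2-SVP in the gas phase, the energies are given in electronic energy and a barrier is counted from the reactant at its lowest located minimum, unless something else is named. The reference value for this discussion is a barrier of 22.5 kcal/mol at B3LYP-D3(BJ)/def2-SVP in the gas phase, in electronic energy, above the reactant at its lowest located minimum. The series of single points opens with a barrier of 23.0 kcal/mol at B3LYP/6-31G(d)//B3LYP-D3(BJ)/def2-SVP in the gas phase, in electronic energy, above the reactant at its lowest located minimum. Next comes a barrier of 19.7 kcal/mol at B3LYP-D3(BJ)/6-31G(d)//B3LYP-D3(BJ)/def2-SVP in the gas phase, in electronic energy, above the reactant at its lowest located minimum. A separate level enters with a barrier of 23.6 kcal/mol at PBE0-D3(BJ)/def2-TZVP//B3LYP-D3(BJ)/def2-SVP in the gas phase, in electronic energy, above the reactant at its lowest located minimum. The two remaining levels return a barrier of 28.6 kcal/mol at ωB97X-D/def2-SVP//B3LYP-D3(BJ)/def2-SVP in the gas phase, in electronic energy, above the reactant at its lowest located minimum and a barrier of 27.2 kcal/mol at ωB97M-V/def2-TZVP//B3LYP-D3(BJ)/def2-SVP in the gas phase, in electronic energy, above the reactant at its lowest located minimum.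

Now the reaction energies, taken in the same order of levels. The reference value here is a -38.9 kcal/mol reaction energy at B3LYP-D3(BJ)/def2-SVP in the gas phase, in electronic energy, between the reactant and the product, each at its lowest located minimum. The single points supply a -37.7 kcal/mol reaction energy at B3LYP/6-31G(d)//B3LYP-D3(BJ)/def2-SVP in the gas phase, in electronic energy, between the reactant and the product, each at its lowest located minimum and a -40.4 kcal/mol reaction energy at B3LYP-D3(BJ)/6-31G(d)//B3LYP-D3(BJ)/def2-SVP in the gas phase, in electronic energy, between the reactant and the product, each at its lowest located minimum. The series continues with a -39.1 kcal/mol reaction energy at PBE0-D3(BJ)/def2-TZVP//B3LYP-D3(BJ)/def2-SVP in the gas phase, in electronic energy, between the reactant and the product, each at its lowest located minimum and a -39.7 kcal/mol reaction energy at ωB97X-D/def2-SVP//B3LYP-D3(BJ)/def2-SVP in the gas phase, in electronic energy, between the reactant and the product, each at its lowest located minimum. It closes with a -38.1 kcal/mol reaction energy at ωB97M-V/def2-TZVP//B3LYP-D3(BJ)/def2-SVP in the gas phase, in electronic energy, between the reactant and the product, each at its lowest located minimum.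

How far does each barrier then stand from the reference value, level by level? For the opening single point, going from B3LYP-D3(BJ)/def2-SVP to B3LYP/6-31G(d)//B3LYP-D3(BJ)/def2-SVP, in electronic energy in the gas phase, moves the barrier, counted from the reactant at its lowest located minimum, by 0.5 kcal/mol: the two values count as about the same. Next, going from B3LYP-D3(BJ)/def2-SVP to B3LYP-D3(BJ)/6-31G(d)//B3LYP-D3(BJ)/def2-SVP, in electronic energy in the gas phase, lowers the barrier, counted from the reactant at its lowest located minimum, by 2.8 kcal/mol. For the third single point, going from B3LYP-D3(BJ)/def2-SVP to PBE0-D3(BJ)/def2-TZVP//B3LYP-D3(BJ)/def2-SVP, in electronic energy in the gas phase, raises the barrier, counted from the reactant at its lowest located minimum, by 1.1 kcal/mol. With the fourth, going from B3LYP-D3(BJ)/def2-SVP to ωB97X-D/def2-SVP//B3LYP-D3(BJ)/def2-SVP, in electronic energy in the gas phase, raises the barrier, counted from the reactant at its lowest located minimum, by 6.1 kcal/mol. Finally, going from B3LYP-D3(BJ)/def2-SVP to ωB97M-V/def2-TZVP//B3LYP-D3(BJ)/def2-SVP, in electronic energy in the gas phase, raises the barrier, counted from the reactant at its lowest located minimum, by 4.7 kcal/mol.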